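Going by the drawings, the ring in both reactants has five atoms, one of them sulfur. The 2-pyridyl member is `[CH:4]1=[C:5](c2ccccn2)[CH2:1]S[CH2:8]1` and the benzyl member is `[CH:4]1=[C:5](Cc2ccccc2)[CH2:1]S[CH2:8]1`. The group that varies sits on C5, a ring carbon bonded to C1 and double-bonded to C4. In the 2-pyridyl member the pyridine ring is bonded straight to C5, while in the benzyl member a methylene carbon stands between C5 and the phenyl ring.

The 2-pyridyl case as drawn is `c1ccc([C:5]2=[CH:4][CH2:8]S[CH2:1]2)nc1>>c1ccc(-[c:5]2[cH:4][cH:8]s[cH:1]2)nc1.[H][H]`. C1 and C8 flank the sulfur, and each gives up one hydrogen: H1 leaves C1, H8 leaves C8, and H1-H8 forms. Two bonds break and one forms, and a thiophene ring is left behind. In the drawn product, C1-C5 and C4-C8 gain double-bond character, and C5-C4 drops to a single bond. C5 loses no hydrogen of its own, but it stands right next to C1, which does.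

The forecaster reasoned that the 2-pyridyl ring would conjugate with a lone double bond in the reactant and with a full thiophene ring in the transition state. That growing conjugation should stabilize the transition state relative to the reactant. The forecaster thought the benzyl group would be cut off from the ring by its methylene carbon and would act like a small alkyl group. The 2-pyridyl member was therefore expected to have the lower barrier, and the forecaster reasoned that a group on a carbon losing no hydrogen would limit the gap.

The setting, unless another is named: electronic energy, ωB97M-V/def2-TZVP//B3LYP-D3(BJ)/def2-SVP, the gas phase, with a barrier measured from the reactant at its lowest located minimum. The blind forecast that the 2-pyridyl member would have the lower barrier holds: the barrier in electronic energy above the reactant at its lowest located minimum at ωB97M-V/def2-TZVP//B3LYP-D3(BJ)/def2-SVP in the gas phase for the 2-pyridyl member, 62.9 kcal/mol, is lower than that for the benzyl member, 64.0 kcal/mol. On the size of the gap, the blind forecast of 2.0 kcal/mol for the gap by which the 2-pyridyl member would lie below the other, both barriers taken in electronic energy above the reactant at its lowest located minimum at ωB97M-V/def2-TZVP//B3LYP-D3(BJ)/def2-SVP in the gas phase, came out 0.9 kcal/mol too large, which counts as a hit. Going from one member to the other, the barrier in electronic energy above the reactant at its lowest located minimum at ωB97M-V/def2-TZVP//B3LYP-D3(BJ)/def2-SVP in the gas phase of the benzyl member lies 1.1 kcal/mol above that of the 2-pyridyl member.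

Now to the transition states themselves. By bond order is meant the Wiberg bond order in the IAO basis, at B3LYP-D3(BJ)/def2-SVP. C1 stands next to the changed group. The bond to ask about is H1-C1, and then C8-H8 on the far side of the sulfur. H1-C1 at the transition state of the 2-pyridyl member, 1.53 Å, and C8-H8, 1.55 Å, are about the same. For the other member, H1-C1 at the transition state of the benzyl member, 1.54 Å, and C8-H8, 1.54 Å, are about the same. Turning from lengths to progress, at the transition state of the 2-pyridyl member, C8-H8 and H1-C1 are about equally far along. The same question put to the second reactant gives this: C8-H8 and H1-C1 are about equally far along at the transition state of the benzyl member.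

That leaves the new bond, H1-H8, which joins the two departing hydrogens, and it belongs with the two breaking bonds in one comparison. The two members are about the same in the H1-H8 distance, the H1-C1 distance, the C8-H8 distance, the share of its change in bond order that H1-H8 has made, the share of its change in bond order that H1-C1 has made and the share of its change in bond order that C8-H8 has made, all at the transition state. As for the place of the saddle point on the path, the transition state is central in both members.

The step ends with the substituted thiophene and a hydrogen molecule, each relaxed on its own. At that end of the path, the reaction energy in electronic energy between the separate, relaxed molecules of the two sides at ωB97M-V/def2-TZVP//B3LYP-D3(BJ)/def2-SVP in the gas phase for the benzyl member, 16.9 kcal/mol, is higher than that for the 2-pyridyl member, 15.8 kcal/mol. One last comparison goes back to the barriers, this time from the method that supplied the geometries: the barrier in electronic energy above the reactant at its lowest located minimum at B3LYP-D3(BJ)/def2-SVP in the gas phase for the 2-pyridyl member, 60.0 kcal/mol, and that for the benzyl member, 61.0 kcal/mol, are about the same.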